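The isopropyl member: `CC(C)/[CH:2]=[N+:6](/C)[CH2-:4].Cl[C:7]#[CH:8]>>CC(C)[C@H:2]1[N:6](C)[CH2:4][C:7](Cl)=[CH:8]1`

The acetyl member: `C/[N+:6]([CH2-:4])=[CH:2]/[C:5](C)=[O:10].Cl[C:7]#[CH:8]>>C[N:6]1[CH2:4][C:7](Cl)=[CH:8][C@H:2]1[C:5](C)=[O:10]`

One class holds both reactions shown: taken from left to right as drawn, either one is a 1,3-dipolar cycloaddition of an azomethine ylide to an alkyne.

One change separates the two structures: the group on C2 is isopropyl in the isopropyl member and acetyl in the acetyl member. The bond changes are the same in both, so I note them once. Left-hand side: the azomethine ylide, with a double bond C2-N6, a positive charge on N6 and a negative charge on the methylene end C4, plus the alkyne, which has chlorine on C7 and hydrogen on C8. Right-hand side: one neutral molecule, a five-membered ring running N6, C4, C7, C8, C2. Two bonds are new there: C2-C8 forms and C4-C7 forms. No bond is lost outright, and neither formal charge remains. C2-N6 drops to a single bond, and C8-C7 drops to a double bond, which is the ring's double bond. The changed group stands directly on C2, an atom whose bonds change, on both sides: on the left on the carbon of the ylide's double bond, on the right on the ring carbon between N6 and C8. The acetyl group is joined there through its carbonyl carbon C5.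

The four numbers rest on the structures optimised at B3LYP-D3(BJ)/def2-SVP; gas phase and electronic energy are common to the four reaction energies; a difference of 1.0 kcal/mol or less is too close to call; above that, the lower reaction energy is the more negative or less positive one; a reaction energy is, for both members, the difference between the separate, relaxed molecules of the two sides, left-hand side subtracted from right-hand side.

The isopropyl member's reaction energy at B3LYP/def2-SVP amounts to -87.0 kcal/mol, the acetyl member's to -68.6 kcal/mol: the isopropyl member is lower in reaction energy by 18.4 kcal/mol.

For the reaction energy at B3LYP-D3(BJ)/def2-SVP the calculation returns -94.0 kcal/mol for the isopropyl member and -75.4 kcal/mol for the acetyl member, so that the isopropyl member lies 18.6 kcal/mol lower.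

The acetyl member's reaction energy less the isopropyl member's equals the energy of an exchange on paper, in which the acetyl member's reaction runs forwards and the isopropyl member's backwards.

As the level changes, the isopropyl member's reaction energy shifts by -7.0 kcal/mol, the acetyl member's by -6.8 kcal/mol: the difference goes from +18.4 kcal/mol to +18.6 kcal/mol, a change of 0.2 kcal/mol.

Within the class (545 counted pairs from 374 reactions), this change of level shifts a reaction energy by 7.2 kcal/mol and the difference within a pair by 0.6 kcal/mol, median sizes; in eight pairs out of ten the difference changes by at most 1.1 kcal/mol; of 483 pairs with a lower member at B3LYP/def2-SVP, that member is still the lower at B3LYP-D3(BJ)/def2-SVP in 462, the other one in none, and the call is too close in 21; that count includes this pair.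

For a pair of the class that was not counted, carry the difference at B3LYP/def2-SVP over unchanged; eight times out of ten the difference at B3LYP-D3(BJ)/def2-SVP lies within 1.1 kcal/mol of that; the lower member stays the lower in 462 of 483 pairs that can be ranked; single reaction energies are shifted at least twice as much, 7.2 kcal/mol against 0.6 kcal/mol in the median; whether either level is right in itself, these counts do not say.

Held against that rule, this pair's difference changes by 0.2 kcal/mol, within the rule's 1.1 kcal/mol; and the isopropyl member keeps the lower reaction energy from B3LYP/def2-SVP to B3LYP-D3(BJ)/def2-SVP.

How often such an estimate holds was counted on some computed cases of the class; for further cases it may hold less often.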